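`Fc1cccc([N:4]=[N+:2]=[N-:9])c1.C[CH:3]=[CH2:8]`

The question is how the group on the aryl ring at N4 alters the addition of an aryl azide to propene, and how high each barrier stands.

In the azide `Fc1cccc([N:4]=[N+:2]=[N-:9])c1` the aryl ring sits on N4, N2 stands in the middle of the chain, and N9 is its bare end. In propene, `C[CH:3]=[CH2:8]`, C3 carries the methyl group and C8 is the methylene end. The whole reaction, drawn for the 3-fluorophenyl member, is `Fc1cccc([N:4]=[N+:2]=[N-:9])c1.C[CH:3]=[CH2:8]>>C[C@@H:3]1[N:4](c2cccc(F)c2)[N:2]=[N:9][CH2:8]1`. Two bonds form, N4-C3 and N9-C8, and the reacting atoms make a ring of five atoms at the transition state. C3-C8 drops to a single bond, and N4-N2 drops to a single bond as well.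

The members differ only in the group on the aryl ring, and that group sits outside the ring that forms. Three members carry it at the para position with respect to N4: the cyano group in the 4-cyanophenyl member, `N#Cc1ccc(N=[N+]=[N-])cc1`, chlorine in the 4-chlorophenyl member, `[N-]=[N+]=Nc1ccc(Cl)cc1`, and fluorine in the 4-fluorophenyl member, `[N-]=[N+]=Nc1ccc(F)cc1`. The 3-fluorophenyl member stands apart, with fluorine at the meta position.

The forecaster reasoned that the decisive interaction would be the alkene donating into the empty orbital of the azide. Anything drawing electron density from the azide should lower that orbital and speed the addition. The cyano group was expected to withdraw strongly and give the lowest barrier by a clear margin. Meta fluorine should withdraw with no offsetting donation and come next. Para chlorine was expected to withdraw moderately and stand third. Para fluorine should donate enough to cancel nearly all of its pull and give the highest barrier of the four.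

The setting, unless another is named: electronic energy, ωB97M-V/def2-TZVP//B3LYP-D3(BJ)/def2-SVP, the gas phase, with a barrier measured from the separated molecules. Now the barriers. The blind forecast that the barriers would rise in the order the 4-cyanophenyl member, the 3-fluorophenyl member, the 4-chlorophenyl member and the 4-fluorophenyl member stays open: the calculation does not settle it: in rising order of the barrier in electronic energy above the separated molecules at ωB97M-V/def2-TZVP//B3LYP-D3(BJ)/def2-SVP in the gas phase: the 4-cyanophenyl member, 18.4 kcal/mol, and the 3-fluorophenyl member, 18.8 kcal/mol, and the 4-chlorophenyl member, 18.9 kcal/mol, and the 4-fluorophenyl member, 19.0 kcal/mol, about the same. The four span a range of 0.6 kcal/mol between the lowest and the highest value of the barrier in electronic energy above the separated molecules at ωB97M-V/def2-TZVP//B3LYP-D3(BJ)/def2-SVP in the gas phase in the series.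

Which other quantity changes from member to member? The reaction energy comes up for inspection. The calculation gives a reaction energy of -31.5 kcal/mol in electronic energy between the separate, relaxed molecules of the two sides at ωB97M-V/def2-TZVP//B3LYP-D3(BJ)/def2-SVP in the gas phase for the 3-fluorophenyl member. Beside it stands a reaction energy of -32.2 kcal/mol in electronic energy between the separate, relaxed molecules of the two sides at ωB97M-V/def2-TZVP//B3LYP-D3(BJ)/def2-SVP in the gas phase for the 4-cyanophenyl member. The third value is a reaction energy of -31.3 kcal/mol in electronic energy between the separate, relaxed molecules of the two sides at ωB97M-V/def2-TZVP//B3LYP-D3(BJ)/def2-SVP in the gas phase for the 4-chlorophenyl member. The fourth is a reaction energy of -30.9 kcal/mol in electronic energy between the separate, relaxed molecules of the two sides at ωB97M-V/def2-TZVP//B3LYP-D3(BJ)/def2-SVP in the gas phase for the 4-fluorophenyl member.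

How far have the new bonds come at the saddle point? By bond order is meant the Wiberg bond order in the IAO basis, at B3LYP-D3(BJ)/def2-SVP. The transition state is early in all four members. In figures, the two forming bonds have made 35% of their change in bond order on average at the transition state of the 3-fluorophenyl member, and the two forming bonds have made 34% of their change in bond order on average at the transition state of the 4-cyanophenyl member. Likewise, the two forming bonds have made 35% of their change in bond order on average at the transition state of the 4-chlorophenyl member, and the two forming bonds have made 35% of their change in bond order on average at the transition state of the 4-fluorophenyl member.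

Now the lengths of the new bonds. The optimised saddle point has N4-C3 at 2.22 Å and N9-C8 at 2.10 Å at the transition state of the 3-fluorophenyl member. The cyano compound's structure comes next, with N4-C3 at 2.23 Å and N9-C8 at 2.09 Å at the transition state of the 4-cyanophenyl member. The remaining two have N4-C3 at 2.22 Å and N9-C8 at 2.09 Å at the transition state of the 4-chlorophenyl member and N4-C3 at 2.21 Å and N9-C8 at 2.10 Å at the transition state of the 4-fluorophenyl member.

How evenly do the two bonds change? The calculation assigns a synchronicity of 0.87 at the transition state of the 3-fluorophenyl member and a synchronicity of 0.86 at the transition state of the 4-cyanophenyl member. For the remaining two it assigns a synchronicity of 0.87 at the transition state of the 4-chlorophenyl member and a synchronicity of 0.87 at the transition state of the 4-fluorophenyl member.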